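The step pairs a substituted cyclohexanone with an iron dihydride pincer complex: `CO[C@@H]1C[C@H](O)C[C:7](=[O:6])[C@H]1OCc1ccccc1.[FeH2:5]<-1<-2(<-[P:4](C)(C)CC[NH:3]1CC[P]2(C)C)<-[C-]#[O+]>>CO[C@@H]1C[C@H](O)C[C@@H:7]([O-:6])[C@H]1OCc1ccccc1.[FeH+:5]<-1<-2(<-[C-]#[O+])<-[P](C)(C)CC[NH:3]2CC[P:4]1(C)C`. Starting from the methoxy group, the six-membered ring runs through a methylene carbon to the carbon bearing the hydroxyl group, then through a second methylene carbon to the ketone carbon C7, which is double-bonded to O6. The ring carbon bonded to C7 carries the benzyloxy group and is also bonded to the carbon bearing the methoxy group. Across the drawing stands the metal. Fe5 carries the hydrides H5a and H5b, and N3 of the pincer carries the hydrogen H3. The ligands of Fe5 at the start include carbon monoxide and an amine pincer with two dimethylphosphino arms. The two drawn molecules form a single complex at the start. What happens here is the shift of a hydride from a pincer complex of iron to a carbonyl group, as far as the ion pair. As the drawing has it, C7-H5b forms, and Fe5-H5b breaks. The neural network potential OrbMol v2 yielded both energies and geometries. The complex was taken as a singlet throughout.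

The forecaster saw the structures, the type of step, the method and a remark on the start, but no number. The forecaster reasoned that the two hydrides, lying opposite each other, pushed hard on one another, which left H5b strongly hydridic and loosely held, while the electron-rich phosphino arms made the iron a still better donor. It pictured the ketone arriving from outside the coordination sphere, with O6 held by a hydrogen bond to H3, a contact that polarised the carbonyl and later anchored the developing alkoxide. The benzyloxy oxygen, it judged, made C7 a little more electrophilic while adding some crowding. Charge separation in the gas phase looked costly, yet the forecaster held that the pair stayed in contact, with the alkoxide tight against H3 and the cationic iron supported by the remaining hydride. It therefore settled on a modest barrier and a mildly uphill end, as the new carbon-hydrogen bond largely repaid the lost iron-hydride bond and the charge separation. For an uphill step it placed the saddle point somewhat late, though it thought the reactive hydride kept the shift fairly balanced, with the iron-hydride bond stretched a little from rest and the forming bond still long.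

C7-H5b is 1.67 Å at the saddle, and Fe5-H5b is 1.67 Å at the saddle. On C7-H5b in the transition structure the forecaster named 1.68 Å, which is 0.01 Å too long, and the guess for Fe5-H5b at the transition state, 1.64 Å, ended up 0.03 Å too short. At the transition state O6···H3 stands at 1.77 Å, while N3-H3 is 1.03 Å in the transition state. O6-C7 is 1.25 Å in the transition structure. Within the pincer, at the saddle point Fe5-N3 stands at 2.07 Å, and Fe5-P4 comes to 2.20 Å at the transition state. Fe5-H5a comes to 1.54 Å in the transition state. Bond lengths at the start and the end are left out, as too few were checked. The drawing leaves it out, but at the end H5b is still held by Fe5 as well. At the end H3 is still on N3 and holds O6, and the two ions lie together as a pair.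

OrbMol v2 aims to copy ωB97M-V/def2-TZVPD; a small network taught at this level on similar steps corrected the electronic energies. Zero-point energy is left out of the electronic energies, while a hydrogen moves in this step. Values are gas-phase electronic energy, measured from the starting form. The step crosses a 10.8 kcal/mol barrier. The start is one located arrangement of the partners, in one conformer, which need not be the lowest. The guess for the barrier, 10.0 kcal/mol, turned out 0.8 kcal/mol too low. The second minimum sits 4.9 kcal/mol above the first, leaving an activation barrier of 5.9 kcal/mol for the way back. For end minus start the forecast was 4.0 kcal/mol, 0.9 kcal/mol too low. Only this one step of the cycle was computed.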